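Take the reaction as drawn, and look at the groups on and next to the reacting atoms: `Oc1nc([NH2:7])[cH:6][nH]1>>Oc1nc([NH3+:7])[c-:6][nH]1`. What changes in this step is this: a hydrogen-nitrogen bond forms and a carbon-hydrogen bond breaks; the class of this step holds steps that start from one molecule, taken from two public data sets and computed anew, that share one pattern of such changes with it. The sorting looks at the changing bonds and at which of them share an atom, at nothing beyond in the molecule; the members hold up to 9 non-hydrogen atoms.

Now read the reactant with me. What is this molecule? It is a ring of five atoms, three carbons and two nitrogens. Start at the carbon that bears the hydroxyl group, which stands between the two ring nitrogens. Going round from there, you meet a ring nitrogen with no hydrogen on it, then the carbon that bears the amino group, then C6, and then the ring nitrogen that bears a hydrogen.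

Which atoms react? N7 is the nitrogen of the amino group, and in the reactant it has two hydrogens. C6 carries one hydrogen, H6, and its ring neighbours are the amino-bearing carbon and the ring nitrogen with its hydrogen. That amino-bearing carbon is the one atom between N7 and C6.

How many bonds change, and which ones? Two: C6-H6 breaks and N7-H6 forms, in the same step. And what is new in the product? N7 now bears three hydrogens and a formal positive charge, and C6 is left with its two ring neighbours and a formal negative charge.

The two barriers are taken from the minimum at the reactant end of the path; one level serves throughout, B3LYP-D3(BJ)/def2-SVP, for geometries and harmonic frequencies too; free energies are for an ideal gas at 1 atm, 298.15 K; in this class one molecule passes through the saddle point. The Gibbs free energy of activation is the electronic barrier plus the changes in zero-point energy and thermal enthalpy, plus the entropy term, which is minus the temperature times the change in entropy. This step's barrier is 77.4 kcal/mol in electronic energy and 74.6 kcal/mol in free energy: a correction of -2.8 kcal/mol. In the 197 steps counted for this class the median correction is -3.7 kcal/mol, four in five from -4.4 kcal/mol to -3.0 kcal/mol; this step's correction lies over that range. With 3.7 kcal/mol taken off, the electronic barrier met the barrier in free energy within 0.7 kcal/mol in at least four of five counted steps; the same serves for a further step of the class. Here: 77.4 kcal/mol less 3.7 kcal/mol leaves 73.7 kcal/mol, against 74.6 kcal/mol computed: 0.9 kcal/mol apart, outside the margin.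

How often such an estimate holds was counted on some computed cases of the class; for further cases it may hold less often.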